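In `C1CC1[N+:7](=[CH2:5])[O-:9].C[N:2]=[CH2:8]>>C[N:2]1[O:9][N:7](C2CC2)[CH2:5][CH2:8]1`, a cyclopropyl group sits on N7, the middle atom of the nitrone, and a methyl group sits on N2 of the imine. C5 and C8 are methylene ends, each with two hydrogens.

As drawn, from left to right, this step is a 1,3-dipolar cycloaddition of a nitrone to an imine. This way round is one of two ways in which these two partners could add; calculation alone does not settle which way such partners take in an experiment.

Which atoms meet? The nitrone has a positive formal charge on N7, a negative one on O9, and a double bond between N7 and C5; the imine has its double bond between N2 and C8. C5 joins C8 and O9 joins N2: two bonds form.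

What becomes of the double bonds? C5-N7 drops to a single bond, and C8-N2 drops to a single bond.

What is new in the product? A five-membered ring closes, with C5-C8 and O9-N2 as its new bonds; N7 and O9 are neutral.

Geometries from B3LYP-D3(BJ)/def2-SVP; on them electronic energies in the gas phase, barriers from the separated molecules. The transition state computed for this step is the endo one; the exo one lies lower in energy.

21.3 kcal/mol at B3LYP-D3(BJ)/def2-SVP, 27.3 kcal/mol at ωB97M-V/def2-TZVP: this step's barrier moves by +6.0 kcal/mol between the two. Computed alike, 65 steps of its class show a median move of +3.3 kcal/mol; eight of ten are found in the span from +2.1 kcal/mol to +4.5 kcal/mol: this step lies over the upper end of that span. For a next step computed alike, put the ωB97M-V/def2-TZVP barrier at the B3LYP-D3(BJ)/def2-SVP barrier plus the class's median, allowance 1.2 kcal/mol: it held in eight of ten or more of these steps. Left as they are, this step's two barriers are 6.0 kcal/mol apart; the class's median added gives a sum of 24.6 kcal/mol, 2.7 kcal/mol away: outside the allowance. None of the 65 steps counted is this step.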